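`Cl[C:5]1=[CH:3]C[CH:4]=[CH:9]1.c1coc([C:1](c2ccco2)=[S:8])c1`

Two bonds have to be made, C4-C1 and C3-S8, and three double bonds have to be reduced to single ones, C1-S8, C5-C3 and C4-C9, in the reaction `Cl[C:5]1=[CH:3]C[CH:4]=[CH:9]1.c1coc([C:1](c2ccco2)=[S:8])c1>>Cl[C:5]1=[CH:9][C@H:4]2C[C@@H:3]1[S:8][C:1]2(c1ccco1)c1ccco1`. As drawn, from left to right, this step is a hetero-Diels-Alder reaction of a diene with a thiocarbonyl compound. The diene is a cyclopentadiene, a five-membered ring of carbon atoms with one chlorine substituent. Its double bonds, C5-C3 and C4-C9, are joined through C9-C5, and a methylene carbon links C3 and C4. The chlorine stands on C5, an inner carbon of the diene, and C3 and C4 are the two ends of the diene, each bearing one hydrogen. The partner is a thioketone: C1 is double-bonded to S8 and bears two furyl groups, each attached through the ring carbon next to the furan oxygen. The product is a bridged bicycle, in which the methylene carbon spans a six-membered ring holding one sulfur atom. In that product C9-C5 rises to a double bond, with the chlorine-bearing C5 at one end of it. S8 stands on C3, the diene end beside C5, and C1 stands on C4, the diene end beside C9. C1 is now a saturated carbon with four single bonds, and S8 is a divalent sulfur between C1 and C3. C3 and C4 are the two bridgeheads, each drawn with a defined configuration. The class is one in which two molecules become one; geometries, harmonic frequencies and energies are all computed at B3LYP-D3(BJ)/def2-SVP in the gas phase; for both reaction energies the reactant side's energy is taken off the product side's: a difference between the separate, relaxed molecules of the two sides; each species counts as an ideal gas at 1 atm, 298.15 K; what is called the entropy term is minus the temperature times the change of entropy: plus where entropy is lost, minus where it is gained. The electronic reaction energy of this step, -18.3 kcal/mol, becomes -0.6 kcal/mol in free energy: the correction amounts to +17.7 kcal/mol. +15.0 kcal/mol is the entropy term by itself: two freely moving molecules have become one, which trades translation and rotation for vibration; zero-point energy and thermal enthalpy make up the other +2.7 kcal/mol of the correction. Across all classes, over 30,148 computed steps in which two molecules become one (none larger than 28 non-hydrogen atoms), the correction has a median of +18.1 kcal/mol, and four in five lie between +16.0 kcal/mol and +19.8 kcal/mol; for a similar step of a class not counted here the rule by the count of molecules says: add 18.1 kcal/mol to its electronic reaction energy; margin 2.1 kcal/mol. That margin comes from the classes counted, most of them cycloadditions, and does not hold for every class: many steps that join two molecules add only about 15 kcal/mol. For the 160 steps counted in this class alone the correction has a median of +17.9 kcal/mol and spans +16.9 kcal/mol to +18.9 kcal/mol in four cases of five; the step told here stands inside that range. To estimate the reaction energy in free energy of a further step of this class, add 17.9 kcal/mol to its electronic reaction energy and allow a margin of 1.0 kcal/mol, that range's farthest reach from its median, which covers at least four in five of the counted steps; the two margins come from how far the corrections scatter; the error of the level itself is in neither. For this step the estimate by the count of molecules is -0.2 kcal/mol, the computed value -0.6 kcal/mol: 0.4 kcal/mol away, inside the count's margin of 2.1 kcal/mol. By the class's rule the estimate is -18.3 kcal/mol plus 17.9 kcal/mol, or -0.4 kcal/mol: a gap of 0.2 kcal/mol to the computed -0.6 kcal/mol, inside that rule's margin of 1.0 kcal/mol; on this step the class's rule is the closer of the two. On the same geometries the more reliable ωB97M-V/def2-TZVP gives this step an electronic reaction energy of -25.5 kcal/mol.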